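`C[C:4]1(C)[O:6][CH:1]=[C:8]1c1ccco1>>C[C:4](C)=[C:8](c1ccco1)[CH:1]=[O:6]`

`C[C:4]1(C)[O:6][CH:1]=[C:8]1C(=O)C(F)(F)F>>C[C:4](C)=[C:8](C(=O)C(F)(F)F)[CH:1]=[O:6]`

The two reactions shown share their class: either one, taken from left to right as drawn, is a four-electron ring opening of a 2H-oxete.

Both reactions have the same reacting atoms, with one molecule on the left-hand side and one molecule on the right-hand side. The left-hand side of each is a four-membered ring of three carbon atoms and one oxygen atom, with one double bond in the ring. In the 2-furyl member and the trifluoroacetyl member alike, O6 is bonded to C1 and to C4, C1 carries one hydrogen and its double bond to C8, and C4 carries two methyl groups. The right-hand side of each is an aldehyde with C1 as its carbonyl carbon and C4 as the dimethyl end of a carbon-carbon double bond. The bond changes are the same for both members. O6-C4 breaks, which opens the ring. O6-C1 rises to a double bond, and C8-C4 rises to a double bond. C1-C8 drops to a single bond. The one group that is changed stands on C8, an atom whose bonds change, on the left-hand side and on the right-hand side. In the 2-furyl member a ring carbon of the furan is the atom attached to C8; in the trifluoroacetyl member it is the carbonyl carbon of the group.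

Only the kind of energy changes; level and medium stay B3LYP-D3(BJ)/def2-SVP and the gas phase; right-hand side less left-hand side, taken between the reactant and the product, each at its lowest located minimum: that is either member's reaction energy; which member has the lower, that is the more negative, reaction energy is said only for differences above 1.0 kcal/mol; reactants and products keep the structures optimised at B3LYP-D3(BJ)/def2-SVP, where their harmonic frequencies are computed as well; in the zero-point-corrected energy each molecule's electronic energy is raised by the zero-point energy of its harmonic vibrations.

Taken in electronic energy, the reaction energy is -19.8 kcal/mol in the 2-furyl member's case and -13.3 kcal/mol in the trifluoroacetyl member's, so that the 2-furyl member lies 6.5 kcal/mol lower.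

The 2-furyl member has a reaction energy of -20.6 kcal/mol in the zero-point-corrected energy, the trifluoroacetyl member one of -14.2 kcal/mol; the difference comes to 6.4 kcal/mol, and the lower value belongs to the 2-furyl member.

The difference, the trifluoroacetyl member's reaction energy less the 2-furyl member's, is what a formal exchange would cost or give: the trifluoroacetyl member's reaction forwards together with the 2-furyl member's backwards.

The shifts from electronic energy to the zero-point-corrected energy are -0.8 kcal/mol (the 2-furyl member) and -0.9 kcal/mol (the trifluoroacetyl member); the difference between the two changes by 0.1 kcal/mol, from +6.5 kcal/mol to +6.4 kcal/mol.

Within the class (367 counted pairs from 263 reactions), the median sizes are 0.5 kcal/mol for the shift of a reaction energy and 0.1 kcal/mol for the change of a difference; in eight pairs out of ten the change stays at 0.3 kcal/mol or less; 302 pairs can be ranked in electronic energy, and in the zero-point-corrected energy the ranking is unchanged in 297, reversed in none and lost, as too close, in 5; this pair is one of the pairs counted for the class.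

For a pair of the class that was not counted, carry the difference in electronic energy over unchanged; eight times out of ten the difference in the zero-point-corrected energy lies within 0.3 kcal/mol of that; the lower member stays the lower in 297 of 302 pairs that can be ranked; a difference changes by 0.1 kcal/mol in the median, a reaction energy on its own shifts by 0.5 kcal/mol: at least twice as much; agreement between the two settings is counted; the accuracy of the harmonic treatment is a separate matter.

Held against that rule, this pair's difference changes by 0.1 kcal/mol, within the rule's 0.3 kcal/mol; in electronic energy as in the zero-point-corrected energy, the lower reaction energy belongs to the 2-furyl member.

How often such an estimate holds was counted on some computed cases of the class; for further cases it may hold less often.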